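Read the groups off the reaction as drawn: `O=[N+]([O-])c1ccc([C:6]#[N+:2][N-:5][C:9](c2ccccc2)=[O:8])cc1>>O=[N+]([O-])c1ccc(-[c:6]2[o:8][c:9](-c3ccccc3)[n:5][n:2]2)cc1`. The step drawn here, read from left to right, is a ring closure of an N-acyl nitrile imine to a 1,3,4-oxadiazole. What sits on the reacting atoms? At one end of the chain, C6 carries a benzene ring, and that ring has a nitro group at the para position. At the other end, C9 carries a plain phenyl ring and holds O8 as a carbonyl oxygen. Between them stand two nitrogens. N2 is joined to C6 by a triple bond and has a formal plus charge; N5 is joined to N2 and to C9 and has a formal minus charge. So you are looking at an open chain of five atoms, C6, N2, N5, C9 and O8, whose two ends are unbonded. No hydrogen sits on any of the five. Which bond must form? Only one: C6-O8, the carbon-oxygen bond that joins the two ends of the chain. And what happens to the bonds already there? C9-O8 drops to a single bond. N5-C9 rises to a double bond. C6-N2, drawn triple in the reactant, is drawn double in the product. Nothing breaks. The nitrogen-nitrogen bond is drawn single on both sides, and both aryl rings stay on their carbons, with the nitro group untouched. What do you get? A new five-membered ring of C6, O8, C9, N5 and N2, in which O8 bridges the two carbons, each carbon keeps its aryl ring, and the formal charges on N2 and N5 are gone. Counted from the reactant at its lowest located minimum: electronic energies, gas phase, geometries from B3LYP-D3(BJ)/def2-SVP throughout. This step's barrier reads 7.3 kcal/mol at B3LYP/def2-SVP and 6.1 kcal/mol at B3LYP-D3(BJ)/def2-SVP, a move by -1.2 kcal/mol. Of its class 44 steps are computed alike: for them that move has a median of -1.2 kcal/mol, and eight of ten lie between -1.3 kcal/mol and -0.9 kcal/mol: this step lies inside that span. What to allow for on a next step of this class computed alike: 0.3 kcal/mol around the barrier at B3LYP/def2-SVP with the class's median added, as in eight of ten or more of these steps. On this step itself 7.3 kcal/mol with the median added gives 6.1 kcal/mol, 0.0 kcal/mol from the 6.1 kcal/mol at B3LYP-D3(BJ)/def2-SVP: within that allowance.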